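The step, start then end: `[Pd:3]<-1(<-[C:6]2N(C(C)C)C=CN2C(C)C)(<-[CH:1](C#N)=[CH2:4]1)([Br:2])[c:5]1c(Cl)cc2[nH]c(c([nH]c2c1N(S(=O)(=O)C)C[C@@H](O)C)=O)=O>>[Pd:3]1<-2(<-[C:6]3N(C(C)C)C=CN3C(C)C)(<-[c:5]3([CH2:4][C@@H:1]1C#N)c(c1c([nH]c(c(=O)[nH]1)=O)c[c]23Cl)N(C[C@@H](O)C)S(=O)(=O)C)[Br:2]`

Start at the far end of the side chain, a secondary alcohol, then follow its methylene to a nitrogen that also carries a methylsulfonyl group. That nitrogen sits on a ring carbon bonded to C5, and the other ring neighbour of C5 carries chlorine. Fused to this benzene ring is a six-membered ring with two nitrogen-hydrogen units and two carbonyls. C5 itself is bonded to Pd3, the end of the walk. Arrows in the drawing mark atoms through which ligands lend electrons to the metal, and neighbouring carbons with arrows are held side-on as one unit. Here that marks C1 and C4, the alkene, with a nitrile on C1 and two hydrogens on C4. In the starting complex Pd3 holds a diisopropyl imidazolylidene carbene and bromide. The step is the shift of an aryl carbon from palladium to a bound alkene. As drawn, C5-C4 forms, Pd3-C4 breaks and Pd3-C5 loosens, while C1-C4 drops from a double to a single bond and Pd3-C1 becomes a full single bond. The energies and structures were obtained with a neural network potential, OrbMol v2. The ring that moved stays on Pd3 at the end, side-on through C5 and its neighbour. At the start C5 stands across Pd3 from Br2, at the end C1 from C6, and no rearranged form was examined. At the start the alkene already lies near the plane of the other ligands, and the cost of turning it from an upright form is not counted.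

The forecaster was given the drawing, the kind of step, the method and a note on the starting form, but no number. The forecaster took the metal for a neutral square-planar centre, with the strongly donating carbene loosening the alkene hold, which helped insertion, and saw little reorganisation ahead beyond a small rotation and a lean of the aryl. The nitrile made the alkene electron-poor, and back-donation held it firmly; that firm hold, the retained bromide and the absence of cationic charge all argued against a very low barrier. Against that, the aryl attacked the unsubstituted terminus C4 and left the metal on C1 beside the nitrile, the favourable regiochemistry. The chlorine and the bulky sulfonamide nitrogen held the ring roughly perpendicular to the plane, which presented its ipso orbital well for migration, and crowding relief offset the cost of tilting, and the forecaster settled on a moderate barrier. The product traded a weak alkene hold and a metal-aryl bond for a new carbon-carbon sigma bond and a strong metal-alkyl bond, with side-on arene donation through C5 partly refilling the vacant site, and that promised clear exothermicity. The saddle point looked fairly early to central, with the bond from Pd3 to C5 stretching only a little because the migrating carbon stayed bridged.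

Now the calculation, geometry first. At the saddle point C5-C4 measures 2.00 Å; it is 2.77 Å at the start and 1.52 Å at the end. The guess for C5-C4 at the transition state, 2.05 Å, came out 0.05 Å too long. At the start Pd3-C5 is 2.04 Å, at the transition state 2.12 Å. The forecast of 2.10 Å for Pd3-C5 in the transition state was 0.02 Å too short. Pd3-C4 reads 2.33 Å in the transition structure, against 2.34 Å at the start and 2.79 Å at the end. At the transition state C1-C4 is 1.43 Å; it is 1.36 Å at the start and 1.53 Å at the end. At the transition state Pd3-C1 is 2.11 Å, at the end 2.07 Å. At the start Pd3-C6 is 2.02 Å, at the transition state 2.07 Å, at the end 2.10 Å. OrbMol v2 imitates ωB97M-V/def2-TZVPD; a small network taught at that level on like steps corrected the electronic energies. Pd3-Br2 goes from 2.55 Å at the start to 2.49 Å at the transition state and to 2.44 Å at the end. Barriers are counted from the starting minimum, as gas-phase electronic energy. The forward step has an activation barrier of 9.6 kcal/mol. A single starting conformer stands behind the barrier. For the barrier the guess came to 16.0 kcal/mol, 6.4 kcal/mol too high. The step ends 14.7 kcal/mol below its start. For end minus start the forecast came to -13.0 kcal/mol, 1.7 kcal/mol too high. The end minimum sits behind a return barrier of 24.3 kcal/mol.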